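Which groups sit on or next to the reacting atoms? You can read them off the drawing: `COC(=O)C[C:1](=[O:3])[CH:6]=[C:10]=[O:8].[CH2:5]=[O:4]>>COC(=O)C[C:1]1=[CH:6][C:10](=[O:8])[O:4][CH2:5][O:3]1`. The step drawn here, read from left to right, is a [4+2] cycloaddition of an alpha-oxoketene with a carbonyl compound to a 1,3-dioxin-4-one.

The left side holds two molecules. One is a ketene, with C10 as its central carbon and C6 as its other carbon, which carries a single hydrogen. C6 stands next to a ketone, whose carbon is C1 and whose oxygen is O3. What else sits on C1? A methylene group, and that leads on to a methyl ester. The other molecule is formaldehyde: C5 carries two hydrogens, and O4 is its carbonyl oxygen. Now look along the chain O3, C1, C6, C10: you have four atoms in a row, and the two ends of that chain are the atoms that meet C5 and O4.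

The right side holds one molecule, a ring of six atoms with two oxygens, a carbon-carbon double bond and a carbonyl group in it. What is new there? Two bonds form: O3-C5 joins the ketone oxygen to the formaldehyde carbon, and C10-O4 joins the ketene carbon to the formaldehyde oxygen. And which bonds are gone? Three double bonds of the left side: O3-C1 drops to a single bond, C6-C10 drops to a single bond, and C5-O4 drops to a single bond. C1-C6, drawn single on the left, rises to a double bond.

Everything here is at B3LYP-D3(BJ)/def2-SVP in the gas phase, the geometries and harmonic frequencies too; for both reaction energies the reactant side's energy is taken off the product side's: a difference between the separate, relaxed molecules of the two sides; the class is one in which two molecules become one; free energies are for ideal gases at 298.15 K, each species at 1 atm. The electronic reaction energy of this step, -35.4 kcal/mol, becomes -16.7 kcal/mol in free energy: the correction amounts to +18.7 kcal/mol. Two molecules end as one, so free motion has turned into vibration: the entropy term alone comes to +14.1 kcal/mol; zero-point energy and thermal enthalpy make up the other +4.6 kcal/mol of the correction. Over 22,021 computed steps of every class in which two molecules become one (up to 28 non-hydrogen atoms), the middle one of the corrections is +18.1 kcal/mol; four in five stay between +16.1 kcal/mol and +19.7 kcal/mol; for a step whose class is not counted, that gives: electronic reaction energy plus 18.1 kcal/mol, margin 2.0 kcal/mol. That margin comes from the classes counted, most of them cycloadditions, and does not hold for every class: many steps that join two molecules add only about 15 kcal/mol. Counting this class alone, 473 steps give a median correction of +19.7 kcal/mol, four in five between +18.8 kcal/mol and +20.5 kcal/mol; this step lies under that range. To estimate the reaction energy in free energy of a further step of this class, add 19.7 kcal/mol to its electronic reaction energy and allow 0.9 kcal/mol, that range's farthest reach from its median; what the margin covers is the correction's spread, not the error of a reaction energy. This step by the coarser rule: -17.3 kcal/mol, against -16.7 kcal/mol from the calculation, a gap of 0.6 kcal/mol, inside that rule's margin of 2.0 kcal/mol. The class's rule on this step: -35.4 kcal/mol plus 19.7 kcal/mol gives -15.7 kcal/mol, 1.0 kcal/mol from the computed -16.7 kcal/mol, outside the class's margin of 0.9 kcal/mol; of the two the rule by the count of molecules lands nearer.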